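Bonds to be made and broken, by atom label, from the drawing: `CCOC(=O)[C:6]1=[CH:2][CH:5]=[CH:3][C:7](C)(C)[S:4]1>>CCOC(=O)[C:6](/[CH:2]=[CH:5]\[CH:3]=[C:7](C)C)=[S:4]`. The step drawn here, read from left to right, is a six-electron ring opening of a 2H-thiopyran, in which the bond from sulfur to the saturated ring carbon breaks, to an open-chain thiocarbonyl compound with a cis middle double bond. Left side: a six-membered ring of one sulfur and five carbons, with two carbon-carbon double bonds in it. Right side: an open chain with three double bonds strung along six atoms, read from the sulfur end as S4, C6, C2, C5, C3, C7. S4-C7 breaks, and it is the one bond lost outright. No pair of atoms is joined on the product side that was unjoined in the reactant; what is new there is double bonds between atoms already linked. S4-C6 rises to a double bond, giving the thiocarbonyl group. C7-C3 rises to a double bond, and C5-C2 rises to a double bond. C3-C5 drops to a single bond, and C2-C6 drops to a single bond. C7 bears two methyl groups and no hydrogen. C6 bears the ethyl ester group, and in the product the ester's carbonyl carbon and the thiocarbonyl carbon C6 are directly bonded. C2, C5 and C3 bear one hydrogen each. Throughout this class one molecule becomes another; energies, geometries and harmonic frequencies alike come from B3LYP-D3(BJ)/def2-SVP, gas phase; each reaction energy is the difference between the reactant and the product, each at its lowest located minimum: what the product side has, less what the reactant side has. The correction of this step is -0.9 kcal/mol: its reaction energy is 16.7 kcal/mol in electronic energy and 15.8 kcal/mol with zero-point energy. With the count of molecules unchanged no vibration is won from free motion or lost to it; each vibration holds zero-point energy even at absolute zero, and the correction comes from how stiff the vibrations are on either side. Across all classes, over 14,077 computed steps in which one molecule becomes another (none larger than 26 non-hydrogen atoms), the corrections centre on a median of 0.0 kcal/mol, with four in five between -0.9 kcal/mol and +1.8 kcal/mol; for any such step of a class not counted here the electronic reaction energy stands as the estimate; margin 1.8 kcal/mol. In this class by itself 290 steps are counted: a median correction of -1.0 kcal/mol, with four in five from -1.2 kcal/mol to -0.8 kcal/mol; this step lies inside that range. To estimate the reaction energy with zero-point energy of a further step of this class, take 1.0 kcal/mol off its electronic reaction energy and allow 0.2 kcal/mol, as far as that range reaches from the median; it is the correction's spread that the margin measures: how accurate the reaction energy is at this level is another matter. Here the rule by the count of molecules leaves 16.7 kcal/mol as it stands, and the calculation gives 15.8 kcal/mol: a gap of 0.9 kcal/mol, inside that rule's margin of 1.8 kcal/mol. With the class's median instead, 16.7 kcal/mol less 1.0 kcal/mol makes 15.7 kcal/mol, 0.1 kcal/mol away from the computed 15.8 kcal/mol, inside the class's margin of 0.2 kcal/mol; the nearer estimate is the class's. This step's electronic reaction energy is better taken from ωB97M-V/def2-TZVP, which on the same geometries gives +23.8 kcal/mol.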